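`CC(=O)[C:9]#[N+:2][O-:4].CC/[CH:3]=[CH:8]/C`

Five atoms make up the ring in which the bonds change: C3 and C8 of the alkene, and C9, N2 and O4 of the other partner. The first reactant, `CC(=O)[C:9]#[N+:2][O-:4]`, carries an acetyl group on C9; as drawn, C9 is triply bonded to N2, N2 bears a formal positive charge, and O4 bears a formal negative charge. The second reactant, `CC/[CH:3]=[CH:8]/C`, is an alkene with an ethyl group on C3 and a methyl group on C8, the two groups lying trans across the double bond. The product, `CC[C@@H:3]1[C:9](C(C)=O)=[N:2][O:4][C@H:8]1C`, is a ring of five members in which the atoms run C3, C9, N2, O4, C8 and back to C3.

Reading the two sides against each other gives the list of changes. Two bonds form. C9-C3 forms as a carbon-carbon bond, and O4-C8 forms as a carbon-oxygen bond. The triple bond between C9 and N2 becomes a double bond in the drawn product. C3-C8 drops to a single bond. No bond of the drawn reactants breaks outright, and the acetyl, ethyl and methyl groups pass through unchanged as substituents on C9, C3 and C8.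

The drawings leave several things open. Where on the path does the energy reach its top, and how high is that top? How long are the two new bonds there? Do the two new bonds close at one pace, or does one of them wait for the other?

Two conventions are needed for what comes next. For the energies, the level is B3LYP-D3(BJ)/def2-SVP in the gas phase and the energies are given in electronic energy, unless something else is named; a barrier is counted from the complex of the two partners. For the bonding, by bond order is meant the Wiberg bond order in the IAO basis.

The place to look at is the top of the energy profile, and the quantities of interest there are the two distances across the gap between the partners. In the calculation, 24% into the stretch of the path in which the bonds change, the electronic energy at B3LYP-D3(BJ)/def2-SVP in the gas phase stands at 10.7 kcal/mol above the complex of the two partners; C9-C3 is 2.20 Å long (bond order 0.26), O4-C8 is 2.61 Å long (0.14). Counted as an activation energy, the top of the path corresponds to a barrier of 10.7 kcal/mol in electronic energy above the complex of the two partners at B3LYP-D3(BJ)/def2-SVP in the gas phase. A single-point energy on the same geometries yields a barrier of 13.3 kcal/mol in electronic energy above the complex of the two partners at ωB97M-V/def2-TZVP//B3LYP-D3(BJ)/def2-SVP in the gas phase.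

Beyond the top, the thing to watch is each of the two contacts on its own, the carbon-carbon one and the carbon-oxygen one, at a point on the product side of the path. The computed path shows that 74% into the stretch of the path in which the bonds change, the electronic energy at B3LYP-D3(BJ)/def2-SVP in the gas phase stands at 16.3 kcal/mol below the complex of the two partners; C9-C3 is 1.59 Å long (bond order 0.90), O4-C8 is 2.04 Å long (0.59).

What remains is the question of pace for the two ring-closing bonds. Over the whole stretch, along the path O4-C8 lags behind C9-C3.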